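The forecaster could see the two structures, the bonds that change, the level and the medium, but it could see no number of the calculation. Everything that it reasoned had to come from the drawing alone.

What does the drawing hold? The labelled reaction is `N#CC[N:6]=[N+:7]=[N-:2].COC(=O)C[C:3]#[CH:8]>>COC(=O)C[c:3]1[n:6](CC#N)[n:7][n:2][cH:8]1`.

The step drawn here, read from left to right, is a 1,3-dipolar cycloaddition of an azide to an alkyne.

Partner A is `N#CC[N:6]=[N+:7]=[N-:2]`, which bears N2, N6 and N7, and partner B is `[CH:8]#[C:3]CC(=O)OC`, which bears C3 and C8.

Which atoms meet? In the azide chain, N6 carries the methylene that bears the cyano group, N7 stands in the middle and N2 stands at the open end. In the alkyne, C8 is the terminal carbon with its hydrogen, and C3 carries the methylene that leads to the ester group. The new bonds are N6-C3 and N2-C8. The product is a ring of five atoms, with the cyano-bearing chain and the ester-bearing chain on neighbouring ring atoms.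

How high should the barrier be? The forecaster reasoned that the cyano group would pull density out of the azide. It judged that the ester-bearing methylene would be a weak perturbation of the alkyne. The forecaster reasoned that joining the substituted nitrogen to the substituted carbon would add a little extra cost. From these points it expected a barrier slightly above that of the unsubstituted parent pair.

What should the two new bonds look like at the saddle point? The forecaster mistook N2 for the azide nitrogen with the most negative charge, which despite the formal charges is the substituted N6, and reasoned that N2 would pair with the open terminal carbon C8. It expected that bond to be the more advanced one. It expected N6-C3, between the two substituted atoms, to stay the longer of the two.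

And where should the saddle point lie along the path? The forecaster pictured both new bonds as still distant from their final ring lengths and the alkyne as only starting to bend. It concluded that the transition state would sit centrally between reactants and product.

Now to the calculation, and first to its terms. Here the level is ωB97X-D/def2-TZVP//B3LYP-D3(BJ)/def2-SVP in the gas phase, the energies are given in electronic energy and a barrier is counted from the separated molecules, unless something else is named.

What shape does the path have? The path runs in one stage.

What do the frontier orbitals of the two molecules look like? Partner A has the HOMO of partner A at -7.9 eV at B3LYP-D3(BJ)/def2-SVP and the LUMO of partner A at -1.6 eV at B3LYP-D3(BJ)/def2-SVP. Partner B has the HOMO of partner B at -7.3 eV at B3LYP-D3(BJ)/def2-SVP and the LUMO of partner B at 0.0 eV at B3LYP-D3(BJ)/def2-SVP. The gap from the HOMO of partner A to the LUMO of partner B at B3LYP-D3(BJ)/def2-SVP, 7.9 eV, is larger than the gap from the HOMO of partner B to the LUMO of partner A at B3LYP-D3(BJ)/def2-SVP, 5.7 eV.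

What does the climb cost each molecule? The climb can be split into the distortion of each partner and the interaction of the distorted pair. The 19.0 kcal/mol of electronic energy to distort partner A, the 8.5 kcal/mol of electronic energy to distort partner B and the electronic interaction energy of -18.8 kcal/mol between them add up to the barrier of 8.7 kcal/mol in electronic energy above the separated molecules at B3LYP-D3(BJ)/def2-SVP in the gas phase.

What does a continuum medium do to that climb? At B3LYP-D3(BJ)/def2-SVP, in electronic energy, the SMD (solvation model based on density) continuum model of toluene in place of the gas phase raises the barrier, counted from the separated molecules, by 1.1 kcal/mol. At B3LYP-D3(BJ)/def2-SVP, in electronic energy, the SMD (solvation model based on density) continuum model of acetonitrile in place of the gas phase raises the barrier, counted from the separated molecules, by 3.5 kcal/mol.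

How high is the barrier across the levels of theory? With the saddle point and the minima on both sides kept as optimised at B3LYP-D3(BJ)/def2-SVP, the barrier in electronic energy above the separated molecules in the gas phase comes to 8.7 kcal/mol at B3LYP-D3(BJ)/def2-SVP, 14.6 kcal/mol at B3LYP/6-31G(d), 13.2 kcal/mol at M06-2X/6-31G(d), 15.2 kcal/mol at ωB97X-D/6-311+G(d,p) and 17.9 kcal/mol at ωB97X-D/def2-TZVP. The blind forecast of 19.0 kcal/mol for the barrier in electronic energy above the separated molecules at ωB97X-D/def2-TZVP//B3LYP-D3(BJ)/def2-SVP in the gas phase turned out 1.1 kcal/mol too high, which counts as a hit.

What lies at the far end of the path? The whole step comes with a -77.2 kcal/mol reaction energy at ωB97X-D/def2-TZVP//B3LYP-D3(BJ)/def2-SVP in the gas phase, in electronic energy, between the separate, relaxed molecules of the two sides.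

How long are the new bonds at the saddle point? The optimised structure has N6-C3 measuring 2.25 Å at the transition state. The forecast of 2.30 Å for N6-C3 turned out 0.05 Å too long, which counts as a hit. The second new bond shows N2-C8 measuring 2.12 Å. The forecast of 2.15 Å for N2-C8 turned out 0.03 Å too long, which counts as a hit. For scale, the path arrives at N6-C3 measuring 1.37 Å at the product end of the path and N2-C8 measuring 1.36 Å.

What remains is the look of the saddle point as a whole. For this question, by bond order is meant the Wiberg bond order in the IAO basis, by charge the IAO charge, at B3LYP-D3(BJ)/def2-SVP. The structure carries an N6-C3 bond order of 0.25 at the transition state and an N2-C8 bond order of 0.33. Among the bonds of the two starting molecules, it carries an N7-N2 bond order of 2.12 and a C3-C8 bond order of 2.53. N6-C3 stands at 20% of its change in bond order, and N2-C8 stands at 24% of its change in bond order. The two forming bonds have made 22% of their change in bond order on average, with a synchronicity of 0.91 at the transition state. The blind forecast that the transition state would be central does not hold: the saddle point is early.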